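`[Pd:1]<-1(<-[P:6](c2ccccc2)(C)C)(<-[CH:3](C(OC)=O)=[CH2:5]1)([Br:4])[c:2]1c(cccc1)C(c1c(nc(s1)N)-c1cccc(OC)c1)=O`

Next to the palladium, Pd1, sit an aryl ring held at C2 and an acrylate alkene held through C3 and C5, with the methyl ester on C3 and nothing but hydrogen on C5. The step, for your file: `[Pd:1]<-1(<-[P:6](c2ccccc2)(C)C)(<-[CH:3](C(OC)=O)=[CH2:5]1)([Br:4])[c:2]1c(cccc1)C(c1c(nc(s1)N)-c1cccc(OC)c1)=O>>[Pd:1]1(<-[c:2]2([CH2:5][C@@H:3]1C(OC)=O)ccccc2C(=O)c1sc(nc1-c1cccc(c1)OC)N)(<-[P:6](C)(C)c1ccccc1)[Br:4]`. The step is the shift of an aryl carbon from palladium to a bound alkene. The ligands on Pd1 at the start include dimethylphenylphosphine and bromide. The energies and structures stem from OrbMol v2 (a neural network potential). An arrow shows a ligand atom that lends electrons to the metal, and neighbouring carbons with arrows are held side-on as one unit. The neighbour of C2 in the aryl ring carries a ketone, and that ketone links to a thiazole ring with an amino group and a methoxyphenyl group. In the drawing C2-C5 forms while Pd1-C5 breaks and Pd1-C2 loosens; C3-C5 drops from a double to a single bond, and Pd1-C3 goes from an arrow to a full single bond. C2 stays on Pd1 at the end in a looser hold, drawn as an arrow. The alkene starts in the plane of the other ligands, so no turn from an upright form is in the barrier. At the start C2 stands across Pd1 from Br4, at the end C3 from P6; rearranged forms were not computed.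

The forecaster was given the structures, the type of step, the method and a remark on the start, and no number. The forecaster took the aryl carbon to migrate to the unsubstituted alkene end while palladium stayed on the ester-bearing carbon, and judged this the favoured polarity, the ester making C5 the electrophilic end. It reasoned that the electron-poor alkene was held firmly by back-donation, which steadied the start, yet accepted the aryl readily, and it looked for a moderate barrier. The neutral bromide complex seemed less electrophilic than a cationic analogue, which pushed the barrier up a little, while the palladium-aryl bond looked short and strong at the outset. It judged that the phosphine added little crowding, whereas the acyl group beside the migrating carbon made the aryl somewhat less nucleophilic and added bulk, with its thiazole unit turned away. It supposed that contacts between the carbonyl or the amino-bearing ring and the metal fragment might steady the start a little, and that these effects largely cancelled, leaving it near the usual value for neutral insertions. The forecaster expected a fairly typical saddle, slightly early to central, with the palladium-aryl bond stretched only modestly, the aryl keeping contact with the metal through its ipso carbon.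

OrbMol v2 was fitted to ωB97M-V/def2-TZVPD, and a small network trained at this level on like steps corrected the electronic energies. Here is what came out for the step, energy first and then the bonds. Gas-phase electronic energy is meant, counted from the starting minimum. This step carries a 17.1 kcal/mol barrier. A single initial conformer stands behind the barrier. The guess for the barrier, 14.5 kcal/mol, came out 2.6 kcal/mol too low. The end lies at -0.6 kcal/mol against the start, which counts as level. The remaining steps of the cycle were not calculated. Now the bonds. In the reactant form C2-C5 is 2.72 Å, at the saddle point 1.91 Å, in the product form 1.52 Å. On C2-C5 at the saddle the forecaster said 2.05 Å, which is 0.14 Å too long. Pd1-C2 passes from 2.02 Å in the reactant form to 2.13 Å at the transition state. The guess for Pd1-C2 at the saddle point, 2.12 Å, turned out 0.01 Å too short. In the reactant form Pd1-C5 is 2.37 Å, at the transition state 2.33 Å, in the product form 2.70 Å. C3-C5 is 1.35 Å in the reactant form, 1.44 Å at the saddle point and 1.52 Å in the product form. Pd1-C3 is 2.10 Å at the transition state and 2.05 Å in the product form. In the end drawing, C5 links the aryl ring to C3, which still carries the methyl ester. The last two ligand contacts complete the note. Pd1-P6 measures 2.32 Å at the transition state, against 2.26 Å in the reactant form and 2.40 Å in the product form. Pd1-Br4 is 2.53 Å in the reactant form, 2.46 Å at the transition state and 2.44 Å in the product form.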